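Pair for my notes, the cyclobutyl member and then the pentafluorophenyl member: `C[C:3]#[C:8]C.C1CC([S:4][OH:5])C1>>C/[CH:3]=[C:8](\C)[S@:4](C1CCC1)=[O:5]` and `C[C:3]#[C:8]C.Fc1c(F)c(F)c([S:4][OH:5])c(F)c1F>>C/[CH:3]=[C:8](\C)[S@:4](c1c(F)c(F)c(F)c(F)c1F)=[O:5]`.

The pair shown is made of two reactions of a single class: each time, from left to right as drawn, a syn addition of a sulfenic acid to an alkyne over five centres, giving the vinyl sulfoxide.

One swap separates the two: the group on S4 is cyclobutyl in the cyclobutyl member and pentafluorophenyl in the pentafluorophenyl member. Cyclobutyl is a saturated ring of four carbons. Pentafluorophenyl is a ring of six carbons with a fluorine on five of them.

Left-hand side, both members: two separate molecules. One is the alkyne, with C3 and C8 joined by the triple bond and a methyl group on each. The other is the sulfenic acid, where S4 carries the varied group and O5, and O5 carries H5. Right-hand side, both members: one molecule, the vinyl sulfoxide. New on this side are C3-H5 and C8-S4. Gone is O5-H5. C3-C8 is triple on the left and double on the right, and the sulfur-oxygen bond is single on the left and double on the right.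

Now the varied group. On both sides it is bonded to S4 through one ring carbon, which puts it directly on an atom whose bonds change. S4 has that ring carbon and O5 as neighbours on the left, and C8 as well on the right. In the pentafluorophenyl member the ring carbon bonded to S4 has no fluorine; its two ring neighbours do.

One definition serves both members: right-hand side less left-hand side, taken between the separate, relaxed molecules of the two sides; the structures of reactants and products were optimised once, at B3LYP-D3(BJ)/def2-SVP, and their harmonic frequencies come from that level too; what is compared throughout is the reaction energy at B3LYP-D3(BJ)/def2-SVP in the gas phase; two reaction energies within 1.0 kcal/mol of each other are too close to call; otherwise the more negative one is named as the lower; the conditions behind a free energy are an ideal gas at 1 atm for each molecule, and 298.15 K; a product that is one molecule has less free motion than the two reactants had, and only the free energy counts that loss of entropy.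

The cyclobutyl member has a reaction energy of -24.3 kcal/mol in electronic energy, the pentafluorophenyl member one of -19.3 kcal/mol; the two differ by 5.0 kcal/mol, with the cyclobutyl member the lower.

The cyclobutyl member's reaction energy in free energy amounts to -8.8 kcal/mol, the pentafluorophenyl member's to -5.0 kcal/mol: a difference of 3.8 kcal/mol, and the cyclobutyl member lies lower.

Run the pentafluorophenyl member's reaction forwards and the cyclobutyl member's backwards, on paper: the energy of that exchange is the pentafluorophenyl member's reaction energy less the cyclobutyl member's.

On going from electronic energy to free energy the reaction energy of the cyclobutyl member shifts by +15.5 kcal/mol, the one of the pentafluorophenyl member by +14.3 kcal/mol; the difference was +5.0 kcal/mol and becomes +3.8 kcal/mol: a change of 1.2 kcal/mol.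

The count for this class covers 279 pairs built from 200 reactions: this change of the kind of energy shifts a reaction energy by 14.5 kcal/mol and the difference within a pair by 0.4 kcal/mol, median sizes; in eight pairs out of ten the difference changes by at most 0.7 kcal/mol; a lower member is named in electronic energy in 191 pairs; in free energy that member stays lower in 178, gives way in none, and the call is too close in 13; this pair is one of the pairs counted for the class.

Looking ahead to the next pair of this class, the difference in free energy can be put equal to the one in electronic energy, a rule that is off by 0.7 kcal/mol or less eight times out of ten; the ranking is kept in 178 of 191 ranked pairs; for a single reaction energy the median shift is 14.5 kcal/mol: at least twice a difference's 0.4 kcal/mol; whether the harmonic treatment is right in itself, these counts do not say.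

This pair's own difference changes by 1.2 kcal/mol between the two settings, outside the rule's 0.7 kcal/mol; in electronic energy as in free energy, the lower reaction energy belongs to the cyclobutyl member.

How often such an estimate holds was counted on some computed cases of the class; for further cases it may hold less often.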